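`C/C=C(\O)[CH:9]([NH2:5])[CH2:1]O`

Two bonds have to break and one has to be made: C9-C1 breaks, C9-H9 breaks, and C1-H9 forms. The starting material is `C/C=C(\O)[CH:9]([NH2:5])[CH2:1]O`. C9 carries four things: the enol carbon of the side chain, the amino nitrogen N5, the hydrogen H9, and the hydroxymethyl carbon C1. The products are `C/C=C(\O)[C-:9]=[NH2+:5]` and `O[CH3:1]`. Read from the drawings, the hydroxymethyl group leaves C9 and takes H9 along, so that it ends as methanol. What stays is a fragment in which C9 has only two neighbours, is drawn with a negative charge, and is drawn with a double bond to a positively charged N5.

C9, C1 and H9 are the three atoms among which everything is exchanged, and at the transition state they form a three-membered ring. N5 stands outside that ring.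

What is open? Where on the path does the transition state lie? Which of the three bonds has come furthest there? How high is the climb?

Two conventions are needed for the walk along the path. For the energies, the level is B3LYP-D3(BJ)/def2-SVP in the gas phase and the energies are given in electronic energy, unless something else is named; a barrier is counted from the minimum at the reactant end of the path. For the bonds, the bond orders are of Wiberg's kind, in the IAO basis.

Start at the reactant end and look at the three atoms of the ring, in particular at the distance from H9 to the carbon that is to receive it. In the computed path, at 1% of the stretch of the path in which the bonds change the electronic energy at B3LYP-D3(BJ)/def2-SVP in the gas phase is 24.7 kcal/mol above the minimum at the reactant end of the path, with C1-H9 at 2.40 Å (bond order 0.00), C9-H9 at 1.11 Å (0.93), C9-C1 at 1.94 Å (0.80).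

The next place to look is the top of the path. The things to read there are the position of H9 between its two carbons and the distance between C9 and C1. On the location, the transition state comes at 53% of the stretch of the path in which the bonds change. In the optimised structure, at 53% of the stretch of the path in which the bonds change the electronic energy at B3LYP-D3(BJ)/def2-SVP in the gas phase is 68.5 kcal/mol above the minimum at the reactant end of the path, with C1-H9 at 1.56 Å (bond order 0.25), C9-H9 at 1.19 Å (0.69), C9-C1 at 2.45 Å (0.39).

Now the question of which bond has come furthest at that point. For the carbon-carbon bond against the new bond to hydrogen, C9-C1 is further along than C1-H9 at the transition state. For the two bonds at C9 that have to go, at the transition state, C9-H9 is less advanced than C9-C1. As to the character of the saddle point, judged by how far the bond changes have come, the transition state is early. Does an intermediate appear anywhere between the two ends? On this the calculation is plain: the path runs in one stage.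

That leaves the height of the climb. The path's own top corresponds to a barrier in electronic energy above the minimum at the reactant end of the path at B3LYP-D3(BJ)/def2-SVP in the gas phase that comes to 68.5 kcal/mol. A single-point energy on the same geometries yields a barrier in electronic energy above the minimum at the reactant end of the path at ωB97M-V/def2-TZVP//B3LYP-D3(BJ)/def2-SVP in the gas phase that comes to 78.7 kcal/mol.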